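Two bonds have to be made in `C/[CH:2]=[CH:3]/[CH:9]=[CH2:8].c1cncc(C[CH:6]=[O:4])c1>>C[C@H:2]1[CH:3]=[CH:9][CH2:8][C@@H:6](Cc2cccnc2)[O:4]1`: C8-C6 and C2-O4. C8 is the methylene end of the diene chain, C2 is the end that carries the methyl group, and C6 and O4 are the carbon and oxygen of the aldehyde. Nothing comes apart completely. C3-C2, C8-C9 and C6-O4 each drop to a single bond, and C9-C3 rises to a double bond. The new ring holds six atoms: O4, C2, C3, C9, C8 and C6. The pyridine ring hangs from C6 through a methylene group.

The step drawn here, read from left to right, is a hetero-Diels-Alder reaction of a diene with a heterodienophile.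

The saddle point on this path is endo, and its reacting atoms form a ring of six atoms. A chemist planning this reaction wants one number for the barrier. How high is it? What happens to that number when vibrations, heat and the standard state come into the account? And how far does it move when the method changes while the structures stay put?

For a start, unless the sentence names something else, read every energy as electronic energy at ωB97M-V/def2-TZVP on geometries from B3LYP-D3(BJ)/def2-SVP in the gas phase and every barrier as measured from the separated molecules. The starting figure for this step is a barrier of 19.8 kcal/mol at ωB97M-V/def2-TZVP//B3LYP-D3(BJ)/def2-SVP in the gas phase, in electronic energy, above the separated molecules. One rung on, the step shows a barrier of 22.3 kcal/mol at ωB97M-V/def2-TZVP//B3LYP-D3(BJ)/def2-SVP in the gas phase, in electronic energy with zero-point energy, above the separated molecules.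

The enthalpy of activation is the difference in enthalpy between the transition state and the starting materials. On that count the step shows a barrier of 21.2 kcal/mol at ωB97M-V/def2-TZVP//B3LYP-D3(BJ)/def2-SVP in the gas phase, in enthalpy, above the separated molecules. The next entry is a barrier of 36.1 kcal/mol at ωB97M-V/def2-TZVP//B3LYP-D3(BJ)/def2-SVP in the gas phase, in free energy (harmonic, 1 atm), above the separated molecules. Changing the standard state gives a barrier of 34.2 kcal/mol at ωB97M-V/def2-TZVP//B3LYP-D3(BJ)/def2-SVP in the gas phase, in free energy (harmonic, 1 M), above the separated molecules. Another treatment of the low modes gives a barrier of 36.7 kcal/mol at ωB97M-V/def2-TZVP//B3LYP-D3(BJ)/def2-SVP in the gas phase, in free energy (low modes after Grimme, 1 atm), above the separated molecules, and the same treatment with the other standard state gives a barrier of 34.8 kcal/mol at ωB97M-V/def2-TZVP//B3LYP-D3(BJ)/def2-SVP in the gas phase, in free energy (low modes after Grimme, 1 M), above the separated molecules.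

Now the method. Keeping the structures of the saddle point and of the minima on both sides as B3LYP-D3(BJ)/def2-SVP gave them, the barrier in electronic energy above the separated molecules in the gas phase is 13.8 kcal/mol at B3LYP-D3(BJ)/def2-SVP, 13.0 kcal/mol at B3LYP-D3(BJ)/6-31G(d), 15.3 kcal/mol at PBE0-D3(BJ)/def2-TZVP and 19.8 kcal/mol at ωB97M-V/def2-TZVP. Set against the method that made the geometries, one comparison reads like this: in electronic energy in the gas phase, the change from B3LYP-D3(BJ)/def2-SVP to B3LYP-D3(BJ)/6-31G(d)//B3LYP-D3(BJ)/def2-SVP moves the barrier, counted from the separated molecules, by 0.8 kcal/mol: the two values count as about the same. For the second comparison, in electronic energy in the gas phase, the change from B3LYP-D3(BJ)/def2-SVP to PBE0-D3(BJ)/def2-TZVP//B3LYP-D3(BJ)/def2-SVP raises the barrier, counted from the separated molecules, by 1.5 kcal/mol.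

Where does the step lead? It ends at the product `C[C@H]1C=CC[C@@H](Cc2cccnc2)O1`, with the new ring closed. The path shows a -18.7 kcal/mol reaction energy at B3LYP-D3(BJ)/def2-SVP in the gas phase, in electronic energy, between the minima at the two ends of the path. The step delivers a -21.8 kcal/mol reaction energy at ωB97M-V/def2-TZVP//B3LYP-D3(BJ)/def2-SVP in the gas phase, in electronic energy, between the minima at the two ends of the path.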